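`COC(OC)[N+:8]([BH3-:2])=[CH2:6]`

A: When the group on N8 changes, what happens to the barrier for moving H2 from B2 to C6, and what differs at the transition state?

B: Draw the step for me.

A: The dimethoxymethyl member runs `COC(OC)[N+:8]([BH3-:2])=[CH2:6]>>COC(OC)[N:8]([BH2:2])[CH3:6]`. The 4-methoxyphenyl member starts from `[BH3-][N+](=C)c1ccc(OC)cc1` and makes the same exchange.

B: Read the drawing, then. What has to change?

A: In the reactant, N8 carries a formal positive charge and B2 a formal negative one. B2 holds three hydrogens, and C6 is a methylene end doubly bonded to N8. H2 leaves boron for carbon: H2-C6 forms, B2-H2 breaks, and C6-N8 drops to a single bond. The product has a methyl group on N8 where the methylene end stood.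

B: And where does the varied group sit?

A: On N8, which is bonded to both B2 and C6, the two atoms that exchange H2. N8 itself gains or loses no bond as drawn. In one member the atom attached to N8 is a carbon bearing two methoxy groups. In the other it is a ring carbon of a benzene ring with a methoxy group at the para position.

B: Two things are open, then. Does a change at N8 reach the barrier at all? And does it show at C6, at B2, or at both?

A: For the energies, unless something else is named, barriers are counted from the reactant at its lowest located minimum and given in electronic energy, in the gas phase, at ωB97M-V/def2-TZVP//B3LYP-D3(BJ)/def2-SVP. In the calculation, going from the 4-methoxyphenyl member to the dimethoxymethyl member lowers the barrier in electronic energy above the reactant at its lowest located minimum at ωB97M-V/def2-TZVP//B3LYP-D3(BJ)/def2-SVP in the gas phase by 1.6 kcal/mol, from 27.5 kcal/mol to 25.9 kcal/mol.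

B: Take the transition states. N8 is bonded to C6, and C6 takes up H2. What does H2-C6 look like in each member?

A: As a convention, by bond order is meant the Wiberg bond order in the IAO basis, by charge the IAO charge, at B3LYP-D3(BJ)/def2-SVP. In the optimised structures, H2-C6 at the transition state of the 4-methoxyphenyl member, 1.98 Å, is shorter than that bond at the transition state of the dimethoxymethyl member, 2.04 Å.

B: Now the boron side: B2-H2, with the charges on B2 and H2?

A: Here the two members are about the same in the B2-H2 distance, the charge on B2 and the charge on H2, all at the transition state.

B: What charge does C6 carry in each member?

A: At that atom, the charge on C6 at the transition state of the dimethoxymethyl member, 0.03 e, is more positive than that at the transition state of the 4-methoxyphenyl member, 0.00 e.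

B: Where do the saddle points lie on the path?

A: The computed path places them plainly: the transition state is early in both members.

B: Where does the step end?

A: At the end of the step, the reaction energy in electronic energy between the reactant and the product, each at its lowest located minimum at ωB97M-V/def2-TZVP//B3LYP-D3(BJ)/def2-SVP in the gas phase for the dimethoxymethyl member, -33.8 kcal/mol, is lower than that for the 4-methoxyphenyl member, -31.0 kcal/mol.

B: Does the H2-C6 distance at the transition state go along with the barrier here?

A: In this pair the lower barrier in electronic energy above the reactant at its lowest located minimum at ωB97M-V/def2-TZVP//B3LYP-D3(BJ)/def2-SVP in the gas phase goes with the longer H2-C6 distance at the transition state.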